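Question: for the ring closure `C(CC[CH:3]=[CH2:6])C/[CH:7]=[CH:9]/[CH:1]=[CH2:8]>>C1CC[C@@H:3]2[C@H:7](C1)[CH:9]=[CH:1][CH2:8][CH2:6]2`, which bonds change, where on the path does the transition state lie, and how high is the barrier?

The reactant `[CH2:8]=[CH:1]/[CH:9]=[CH:7]/CCCC[CH:3]=[CH2:6]` is a single open chain. At one end stands a conjugated diene made of C8, C1, C9 and C7, with C8 as a free methylene end. At the other end stands a terminal alkene, C3 joined to the methylene end C6. Four saturated carbons link C7 to C3. None of the reacting carbons bears anything but hydrogen and carbon. Two bonds are new: C8-C6 forms and C7-C3 forms. Inside the diene, C8-C1 drops to a single bond, C9-C7 drops to a single bond, and C1-C9 rises to a double bond. In the alkene, C6-C3 drops to a single bond. The six labelled carbons thus close a cyclohexene. C7, C3 and the four chain carbons close a second six-membered ring, so the product `C1=C[C@H]2CCCC[C@H]2CC1` is a fused bicycle. The calculated transition state has the cis shape.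

What would one expect from the structures alone? The forecaster reasoned that neither partner carries a group that could ease the reaction, so the barrier should lie close to that of an untethered diene and alkene. The forecaster thought that the chain pulls C7 and C3 toward each other, so that C7-C3 should change before C8-C6. The forecaster expected both new bonds to grow through a single saddle point with no intermediate, a path in one stage. The forecaster judged that unpolarized partners should place the transition state midway between reactant and product.

Now the path itself, from the reactant end. Two conventions are needed. On the energies: unless something else is named, an energy here is an electronic energy at B3LYP-D3(BJ)/def2-SVP in the gas phase, and a barrier is counted from the minimum at the reactant end of the path. On the bonds: by bond order is meant the Wiberg bond order in the IAO basis. The thing to look at near the start is the distance between the carbon pairs that are to be joined: at 4% of the stretch of the path in which the bonds change the electronic energy at B3LYP-D3(BJ)/def2-SVP in the gas phase is 5.8 kcal/mol above the minimum at the reactant end of the path, with C8-C6 at 2.76 Å (bond order 0.06), C7-C3 at 2.71 Å (0.05).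

Where does the top of the path lie? In the calculation, the transition state lies at 46% of the stretch of the path in which the bonds change. On its position: the blind forecast that the transition state would be central does not hold: judged by how far the bond changes have come, the transition state is early. At the top the calculation gives a 14.7 kcal/mol barrier in electronic energy above the minimum at the reactant end of the path at B3LYP-D3(BJ)/def2-SVP in the gas phase. A second level on the same geometries gives a 19.8 kcal/mol barrier in electronic energy above the minimum at the reactant end of the path at ωB97M-V/def2-TZVP//B3LYP-D3(BJ)/def2-SVP in the gas phase. On the height: the blind forecast of 25.0 kcal/mol for the barrier in electronic energy above the minimum at the reactant end of the path at B3LYP-D3(BJ)/def2-SVP in the gas phase came out 10.3 kcal/mol too high.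

Do the two new bonds change one after the other? At the saddle point, C8-C6 and C7-C3 are about equally far along at the transition state. On the sequence: the blind forecast that C7-C3 would change before C8-C6 along the path stays open: the calculation does not settle it. On the course of the path: the forecast that the path would run in one stage holds: the path runs in one stage.

What remains is to look at the same two carbon pairs near the product end, where at 98% of the stretch of the path in which the bonds change the electronic energy at B3LYP-D3(BJ)/def2-SVP in the gas phase is -29.5 kcal/mol above the minimum at the reactant end of the path, with C8-C6 at 1.67 Å (bond order 0.96), C7-C3 at 1.76 Å (0.90).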